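`C[N:6]1[C:3](=[O:1])[C:5](=O)[CH:4]=[C:7]1C(F)(F)F>>C/[N:6]=[C:7](\C(F)(F)F)[CH:4]=[C:5]=O.[C-:3]#[O+:1]`

`CC(C)(C)[C:7]1=[CH:4][C:5](=O)[C:3](=[O:1])[N:6]1C>>CC(C)(C)/[C:7](=[N:6]\C)[CH:4]=[C:5]=O.[C-:3]#[O+:1]`

One class holds both reactions shown: taken from left to right as drawn, either one is a loss of carbon monoxide from a pyrrole-2,3-dione to an imidoylketene.

One change separates the two structures: the group on C7 is trifluoromethyl in the trifluoromethyl member and tert-butyl in the tert-butyl member. Everything else about the bonds can be told once for both. The left-hand side of each reaction is one molecule, a five-membered ring of N6, C3, C5, C4 and C7, with a carbonyl at C3 and another at C5 and a double bond between C4 and C7. The right-hand side is two molecules: carbon monoxide, made of C3 and O1, and the imidoylketene, an open chain running N6, C7, C4, C5. Two bonds are gone: N6-C3 breaks and C3-C5 breaks, which takes C3 out of the ring. No pair of atoms is newly joined on the right-hand side. N6-C7 rises to a double bond, C5-C4 rises to a double bond, C3-O1 rises to a triple bond, and C4-C7 drops to a single bond. On both sides the changed group sits on C7, an atom whose bonds change. C7 is in neither broken bond, and it is bonded to N6, which is in one of them.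

Neither the kind of energy nor the medium changes: each number is an electronic reaction energy in the gas phase; right-hand side less left-hand side, taken between the separate, relaxed molecules of the two sides: that is either member's reaction energy; which member has the lower, that is the more negative, reaction energy is said only for differences above 1.0 kcal/mol; at neither level is a structure relaxed again: reactants and products stand as optimised at B3LYP-D3(BJ)/def2-SVP.

At B3LYP-D3(BJ)/def2-SVP the trifluoromethyl member shows a reaction energy of 38.6 kcal/mol, the tert-butyl member one of 44.9 kcal/mol: the trifluoromethyl member is lower in reaction energy by 6.3 kcal/mol.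

At B3LYP-D3(BJ)/def2-TZVP the reaction energy of the trifluoromethyl member is 29.6 kcal/mol and that of the tert-butyl member 36.3 kcal/mol; the trifluoromethyl member's reaction energy is the lower of the two, by 6.7 kcal/mol.

The difference, the tert-butyl member's reaction energy less the trifluoromethyl member's, is itself a reaction energy: that of a formal exchange, the tert-butyl member's reaction run forwards and the trifluoromethyl member's run backwards.

Between B3LYP-D3(BJ)/def2-SVP and B3LYP-D3(BJ)/def2-TZVP the shifts in reaction energy are -9.0 kcal/mol for the trifluoromethyl member, -8.6 kcal/mol for the tert-butyl member: the difference goes from +6.3 kcal/mol to +6.7 kcal/mol, a change of 0.4 kcal/mol.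

Within the class (202 counted pairs from 139 reactions), the median sizes are 9.1 kcal/mol for the shift of a reaction energy and 0.3 kcal/mol for the change of a difference; in eight pairs out of ten the change stays at 0.5 kcal/mol or less; ranking is possible at B3LYP-D3(BJ)/def2-SVP for 150 pairs: at B3LYP-D3(BJ)/def2-TZVP the ranking comes out the same in 143, opposite in none, too close to call in 7; this pair is part of that count.

In the case of one more pair from this class, no correction is applied: the difference at B3LYP-D3(BJ)/def2-SVP is taken over at B3LYP-D3(BJ)/def2-TZVP, and eight times out of ten that misses by 0.5 kcal/mol or less; the lower member stays the lower in 143 of 150 pairs that can be ranked; the 0.3 kcal/mol of a difference compares with 9.1 kcal/mol for a reaction energy on its own: at least double; the 0.5 kcal/mol reflects how the differences scatter, not how accurate either level is.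

This pair's own difference changes by 0.4 kcal/mol between the two settings, within the rule's 0.5 kcal/mol; the trifluoromethyl member stays the lower member, at B3LYP-D3(BJ)/def2-SVP and at B3LYP-D3(BJ)/def2-TZVP.

How often such an estimate holds was counted on some computed cases of the class; for further cases it may hold less often.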